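Before any energy is quoted, look at what is drawn. In `CC[C@@H:5](N)[C:4]#[N:7]` the carbon C5 carries four things: an ethyl group, an amino group, a hydrogen, and the cyano group, which is attached through its carbon C4. N7 is triply bonded to C4 and has no other neighbour. In `CC[C@@H:5](N)[N+:7]#[C-:4]` the same two-atom unit is attached to C5 through N7; N7 now bears a formal positive charge and C4, at the free end, a formal negative one. The ethyl and amino groups on C5 are drawn unchanged.

Which bonds have to change? C5-C4 breaks and C5-N7 forms, and the triple bond between C4 and N7 is drawn triple on both sides. The whole step is `CC[C@@H:5](N)[C:4]#[N:7]>>CC[C@@H:5](N)[N+:7]#[C-:4]`.

What must be fixed before a barrier means anything? The starting point of the count, the kind of energy, the medium and the level at which the structures were optimised. Here barriers are counted from the minimum at the reactant end of the path; unless something else is named they are given in electronic energy, in the gas phase, at B3LYP-D3(BJ)/def2-SVP.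

How high is the saddle point on the geometry's own level? The optimised structures yield a barrier of 48.5 kcal/mol in electronic energy above the minimum at the reactant end of the path at B3LYP-D3(BJ)/def2-SVP in the gas phase. And where does the product end lie? The calculation finds a reaction energy in electronic energy between the minima at the two ends of the path at B3LYP-D3(BJ)/def2-SVP in the gas phase that comes to 15.6 kcal/mol.

What does the number look like when the dispersion term is left out of the single point? The result is a barrier of 49.7 kcal/mol in electronic energy above the minimum at the reactant end of the path at B3LYP/def2-SVP//B3LYP-D3(BJ)/def2-SVP in the gas phase. For the term itself, at B3LYP-D3(BJ)/def2-SVP, in electronic energy, the D3(BJ) dispersion term lowers the barrier, counted from the minimum at the reactant end of the path, by 1.2 kcal/mol. For the two ends of the path, this single point has a reaction energy in electronic energy between the minima at the two ends of the path at B3LYP/def2-SVP//B3LYP-D3(BJ)/def2-SVP in the gas phase that comes to 15.9 kcal/mol.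

What comes from the remaining level, a different name with a different basis set? A single point there returns a barrier of 47.6 kcal/mol in electronic energy above the minimum at the reactant end of the path at ωB97M-V/def2-TZVP//B3LYP-D3(BJ)/def2-SVP in the gas phase, and beside it stands a reaction energy in electronic energy between the minima at the two ends of the path at ωB97M-V/def2-TZVP//B3LYP-D3(BJ)/def2-SVP in the gas phase that comes to 16.0 kcal/mol. How large is the shift in the barrier against the geometry's own level? In the comparison, set against B3LYP-D3(BJ)/def2-SVP, ωB97M-V/def2-TZVP//B3LYP-D3(BJ)/def2-SVP moves the barrier, counted from the minimum at the reactant end of the path, by 0.9 kcal/mol, which counts as about the same, both in electronic energy in the gas phase.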